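`C[N-:8][N+:2]#[C:3]c1cccc(C#N)c1.CN(C)[C:7]#[N:6]`

Let us start at the board with the drawing. On the left, N8 carries a methyl group and the formal negative charge. N2, its neighbour, carries the formal positive charge. C3 is triple-bonded to N2 and carries a phenyl ring, and that ring has a cyano group of its own, meta to C3. In the partner, C7 carries a dimethylamino group and is triple-bonded to N6. Here is the whole step as we draw it: `C[N-:8][N+:2]#[C:3]c1cccc(C#N)c1.CN(C)[C:7]#[N:6]>>CN(C)[c:7]1[n:8](C)[n:2][c:3](-c2cccc(C#N)c2)[n:6]1`. As drawn, from left to right, this step is a 1,3-dipolar cycloaddition of a nitrile imine to a cyano group. C3-N6 and N8-C7 are the two bonds that form. The product has a five-membered ring with three nitrogen atoms and two carbon atoms in it.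

So one saddle point lies between these two ends. How high is it? And when we say "the barrier", which number do we mean? What happens to that number when we change the kind of energy, the level, or the medium?

What follows is electronic energy at ωB97M-V/def2-TZVP on geometries from B3LYP-D3(BJ)/def2-SVP in the gas phase, with each barrier counted from the complex of the two partners, wherever nothing else is named. The calculation finds a barrier of 12.3 kcal/mol in electronic energy above the complex of the two partners at ωB97M-V/def2-TZVP//B3LYP-D3(BJ)/def2-SVP in the gas phase.

Now we go from one kind of energy to the next. With zero-point energy we have a barrier of 12.0 kcal/mol in electronic energy with zero-point energy above the complex of the two partners at ωB97M-V/def2-TZVP//B3LYP-D3(BJ)/def2-SVP in the gas phase. Enthalpy comes next, with a barrier of 11.2 kcal/mol in enthalpy above the complex of the two partners at ωB97M-V/def2-TZVP//B3LYP-D3(BJ)/def2-SVP in the gas phase. Then we write down a barrier of 14.4 kcal/mol in free energy (harmonic, 1 atm) above the complex of the two partners at ωB97M-V/def2-TZVP//B3LYP-D3(BJ)/def2-SVP in the gas phase. Changing the standard state gives a barrier of 14.4 kcal/mol in free energy (harmonic, 1 M) above the complex of the two partners at ωB97M-V/def2-TZVP//B3LYP-D3(BJ)/def2-SVP in the gas phase.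

The soft vibrations get their own treatment. In the scheme after Grimme, each vibration's entropy lies between that of a harmonic oscillator and that of a free rotor, the softer vibrations sitting closer to the rotor, while zero-point energy and enthalpy stay harmonic. That scheme gives a barrier of 13.3 kcal/mol in free energy (low modes after Grimme, 1 atm) above the complex of the two partners at ωB97M-V/def2-TZVP//B3LYP-D3(BJ)/def2-SVP in the gas phase. The change of standard state gives a barrier of 13.3 kcal/mol in free energy (low modes after Grimme, 1 M) above the complex of the two partners at ωB97M-V/def2-TZVP//B3LYP-D3(BJ)/def2-SVP in the gas phase.

Now we hold the structures still and vary the level. One set of structures, the saddle point and the minima on both sides as optimised at B3LYP-D3(BJ)/def2-SVP, gives a barrier in electronic energy above the complex of the two partners in the gas phase of 10.5 kcal/mol at B3LYP-D3(BJ)/def2-SVP, 11.7 kcal/mol at B3LYP-D3(BJ)/def2-TZVP, 13.5 kcal/mol at M06-2X/def2-TZVP, 9.9 kcal/mol at PBE0-D3(BJ)/def2-SVP and 12.3 kcal/mol at ωB97M-V/def2-TZVP. Let us take these one at a time against the level of the geometries. Set against B3LYP-D3(BJ)/def2-SVP, B3LYP-D3(BJ)/def2-TZVP//B3LYP-D3(BJ)/def2-SVP raises the barrier, counted from the complex of the two partners, by 1.2 kcal/mol; both barriers are in electronic energy in the gas phase. Then, set against B3LYP-D3(BJ)/def2-SVP, M06-2X/def2-TZVP//B3LYP-D3(BJ)/def2-SVP raises the barrier, counted from the complex of the two partners, by 3.0 kcal/mol; both barriers are in electronic energy in the gas phase. And, set against B3LYP-D3(BJ)/def2-SVP, PBE0-D3(BJ)/def2-SVP//B3LYP-D3(BJ)/def2-SVP moves the barrier, counted from the complex of the two partners, by 0.6 kcal/mol: the two values count as about the same; both barriers are in electronic energy in the gas phase.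

Last we turn to the continuum media. First, the barrier, counted from the complex of the two partners, rises by 1.1 kcal/mol on the way from the gas phase into a conductor-like polarizable continuum model of acetonitrile, at B3LYP-D3(BJ)/def2-SVP, in electronic energy. Second, the barrier, counted from the complex of the two partners, rises by 1.1 kcal/mol on the way from the gas phase into the SMD (solvation model based on density) continuum model of acetonitrile, at B3LYP-D3(BJ)/def2-SVP, in electronic energy. Third, the barrier, counted from the complex of the two partners, moves by 0.5 kcal/mol on the way from the gas phase into a conductor-like polarizable continuum model of toluene, at B3LYP-D3(BJ)/def2-SVP, in electronic energy: the two values count as about the same. Fourth, the barrier, counted from the complex of the two partners, moves by 0.6 kcal/mol on the way from the gas phase into the SMD (solvation model based on density) continuum model of toluene, at B3LYP-D3(BJ)/def2-SVP, in electronic energy: the two values count as about the same.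

Where does the step lead? The step shows a -79.9 kcal/mol reaction energy in electronic energy between the minima at the two ends of the path at B3LYP-D3(BJ)/def2-SVP in the gas phase. The calculation has a -87.7 kcal/mol reaction energy in electronic energy between the minima at the two ends of the path at ωB97M-V/def2-TZVP//B3LYP-D3(BJ)/def2-SVP in the gas phase.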